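Bonds to make and break, by label, in `[H]/N=[C:4](C)/[C:8](=[N:5]\[H])[NH:7]C(N)=O>>[H]/N=[CH:4]\C.NC(=O)[N:7]=[C:8]=[NH:5]`: C4-H7 forms, N7-H7 and C8-C4 break. What is called its class here: steps of two public data sets, computed anew, whose bonds form, break and change in order between the same elements and in the same pattern as this one's.

The reactant `[H]/N=[C:4](C)/[C:8](=[N:5]\[H])[NH:7]C(N)=O` is one open chain, with no ring and no formal charge anywhere. C4 bears a methyl group and a double bond to a nitrogen that carries one hydrogen, and its remaining single bond runs to C8. C8 is the carbon of an amidine unit: it has a double bond to N5, which carries one hydrogen, and a single bond to N7. N7 carries H7 and is one of the two nitrogens of a urea; on its other side stands the carbonyl carbon, which also bears an amino group.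

H7 moves from N7 to C4, and the chain comes apart into two molecules. At the saddle point C4, C8, N7 and H7 form a four-membered ring, and C8-N5, one of the bonds that change, lies outside it. That bond is drawn double on both sides of the reaction. The methyl group, the double bond from C4 to its nitrogen and the carbonyl group are all absent from the list of bonds that change.

One product, `[H]/N=[CH:4]\C`, is ethanimine, in which C4 now bears the former H7 where C8 used to stand. The other, `[NH:5]=[C:8]=[N:7]C(N)=O`, is a carbodiimide. N7-C8 rises to a double bond. C8 now bears two double bonds, one to N7 and one to N5, and no other substituent, while N7 bears the carbonyl carbon and no hydrogen.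

On geometries from B3LYP-D3(BJ)/def2-SVP throughout: electronic energies in the gas phase, with barriers from the minimum at the reactant end of the path. Between M06-2X/def2-TZVP and ωB97M-V/def2-TZVP this step's barrier moves by +0.2 kcal/mol: from 95.5 kcal/mol to 95.7 kcal/mol. The class's own record, 175 steps computed alike: a median move of -0.5 kcal/mol, eight of ten from -2.0 kcal/mol to +0.7 kcal/mol: this step lies inside that span. The class's median move, -0.5 kcal/mol, is small: what counts on a next step of this class computed alike is the allowance: the barrier at M06-2X/def2-TZVP with the median added came within 1.5 kcal/mol of the barrier at ωB97M-V/def2-TZVP in eight of ten or more of these steps. On this step itself 95.5 kcal/mol with the median added gives 95.0 kcal/mol, 0.7 kcal/mol from the 95.7 kcal/mol at ωB97M-V/def2-TZVP: within that allowance; taken as it is, the barrier at M06-2X/def2-TZVP misses that at ωB97M-V/def2-TZVP by 0.2 kcal/mol; this step is one of the 175 steps counted.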